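In `COC(OC)[C:3](=[CH2:6])[CH2:5][O:2][C:7]#[N:9]>>COC(OC)[C:3]([CH2:6][N:9]=[C:7]=[O:2])=[CH2:5]`, N9-C6 has to form and O2-C5 has to break. I read the left side first. C5 holds O2, and O2 holds C7, which is triple-bonded to N9. C5 is attached to C3. C3 is double-bonded to C6, a methylene end, and it also carries a carbon with two methoxy groups. That carbon changes none of its bonds.

As drawn, from left to right, this step is a [3,3]-sigmatropic rearrangement of an allylic cyanate or thiocyanate to an isocyanate or isothiocyanate.

Now the remaining bookkeeping, one bond at a time. C5-C3 rises to a double bond. C3-C6 drops to a single bond. C7-O2 rises to a double bond. N9-C7 goes from triple to double. On the right, N9 sits on C6, and C7 links N9 to O2. I commit to that and turn to the energy.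

At the saddle point, the atoms C5, C3, C6, N9, C7 and O2 form a ring of six atoms. The calculation locates that saddle point and the minima on both sides at B3LYP-D3(BJ)/def2-SVP. I keep those structures from here on. Each other level is a single point on them. What does PBE0-D3(BJ)/def2-SVP do to the barrier of this step? What does ωB97X-D/6-311+G(d,p) do to it? And what are the barriers themselves? I leave all three questions open until I have fixed my convention.

Here the level is B3LYP-D3(BJ)/def2-SVP in the gas phase, energies are told in electronic energy and a barrier is measured from the reactant at its lowest located minimum, save where something else is named.

I take the shifts one at a time. With B3LYP-D3(BJ)/def2-SVP as the reference, PBE0-D3(BJ)/def2-SVP//B3LYP-D3(BJ)/def2-SVP gives a barrier, counted from the reactant at its lowest located minimum, that is 3.1 kcal/mol higher, in electronic energy in the gas phase. Then I turn to the remaining level, with its own functional and its own basis set. With B3LYP-D3(BJ)/def2-SVP as the reference, ωB97X-D/6-311+G(d,p)//B3LYP-D3(BJ)/def2-SVP gives a barrier, counted from the reactant at its lowest located minimum, that is 3.5 kcal/mol higher, in electronic energy in the gas phase.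

Those are differences. Now I want the barriers themselves, in the same order, starting from the level of the structures. The step carries a 15.4 kcal/mol barrier at B3LYP-D3(BJ)/def2-SVP in the gas phase, in electronic energy, above the reactant at its lowest located minimum. Next I write down an 18.5 kcal/mol barrier at PBE0-D3(BJ)/def2-SVP//B3LYP-D3(BJ)/def2-SVP in the gas phase, in electronic energy, above the reactant at its lowest located minimum. The remaining entry is an 18.9 kcal/mol barrier at ωB97X-D/6-311+G(d,p)//B3LYP-D3(BJ)/def2-SVP in the gas phase, in electronic energy, above the reactant at its lowest located minimum.

One question is left. What separates the reactant from the product at each level? I keep the order. The step has a reaction energy of -31.1 kcal/mol at B3LYP-D3(BJ)/def2-SVP in the gas phase, in electronic energy, between the reactant and the product, each at its lowest located minimum. Next comes a reaction energy of -32.6 kcal/mol at PBE0-D3(BJ)/def2-SVP//B3LYP-D3(BJ)/def2-SVP in the gas phase, in electronic energy, between the reactant and the product, each at its lowest located minimum. The remaining entry is a reaction energy of -28.9 kcal/mol at ωB97X-D/6-311+G(d,p)//B3LYP-D3(BJ)/def2-SVP in the gas phase, in electronic energy, between the reactant and the product, each at its lowest located minimum.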